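The frontier orbital energies of the two molecules come at the start, and partner A is `O=[C:1]=[C:3](Cl)Cl`, which bears C1 and C3, and partner B is `[CH:4]#[C:5]C(C)C`, which bears C4 and C5. Partner A carries the HOMO of partner A at -6.5 eV at B3LYP-D3(BJ)/def2-SVP and the LUMO of partner A at -2.6 eV at B3LYP-D3(BJ)/def2-SVP. Partner B carries the HOMO of partner B at -7.3 eV at B3LYP-D3(BJ)/def2-SVP and the LUMO of partner B at 1.0 eV at B3LYP-D3(BJ)/def2-SVP. Two pairings of an occupied with an empty orbital are open between them. Which of the two lies closer? The gap from the HOMO of partner A to the LUMO of partner B at B3LYP-D3(BJ)/def2-SVP, 7.5 eV, is larger than the gap from the HOMO of partner B to the LUMO of partner A at B3LYP-D3(BJ)/def2-SVP, 4.7 eV.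

The step as drawn is `O=[C:1]=[C:3](Cl)Cl.CC(C)[C:5]#[CH:4]>>CC(C)[C:5]1=[CH:4][C:3](Cl)(Cl)[C:1]1=O`. As drawn, from left to right, this step is a [2+2] cycloaddition of a ketene with an alkyne to a cyclobutenone. In partner A, C1 carries the oxygen by a double bond and is doubly bonded to C3, and C3 bears two chlorine atoms. In partner B, C5 bears the isopropyl group and is triply bonded to C4, and C4 bears a hydrogen. Two bonds form, C3-C4 and C1-C5. Each of them joins a carbon of partner A to a carbon of partner B: the carbon bearing the chlorine atoms goes to the carbon bearing the hydrogen, and the carbon bearing the oxygen goes to the carbon bearing the isopropyl group. C3-C1 drops to a single bond, and the triple bond C5-C4 becomes a double bond. The product holds a four-membered ring with a carbonyl group and a carbon-carbon double bond in it.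

The charges are IAO charges and the bond orders are of Wiberg's kind, in the IAO basis, at B3LYP-D3(BJ)/def2-SVP. Two questions are open: how far has each new bond come at the saddle point, and which partner gives up electrons on the way there?

The optimised saddle point has a single imaginary frequency of 101i cm-1. Its geometry shows lengths of 2.75 Å for C3-C4 and 1.70 Å for C1-C5 at the transition state. The product end of the path has C3-C4 at 1.51 Å at the product end of the path and C1-C5 at 1.50 Å. Which of the two new bonds has come further? At the transition state, C1-C5 is further along than C3-C4, because the bond order of C3-C4 at the transition state, 0.16, is smaller than that of C1-C5, 0.57. Measured as progress, C3-C4 stands at 16% of its change in bond order at the transition state, and C1-C5 stands at 57% of its change in bond order. On average the two forming bonds stand at 37% of their change in bond order, and the transition state is early. The two multiple bonds of the partners appear as a C3-C1 bond order of 1.38 at the transition state and a C5-C4 bond order of 2.26. In the motion across the saddle point, C1-C5 makes up 96% of the stretching of the two forming bonds in the imaginary mode, while C3-C4 makes up 4% of the stretching of the two forming bonds in the imaginary mode.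

Which way does the charge go? Partner B has given up 0.28 e of charge at the transition state, and partner A has taken up 0.28 e of charge at the transition state. On partner B the calculation has C4 with a charge of -0.25 e at the reactant end of the path and C4 with a charge of -0.10 e at the transition state. On partner A it has C1 with a charge of 0.42 e at the reactant end of the path and C1 with a charge of 0.31 e at the transition state.

How high is the climb to this structure, and where does the step end? What follows is free energy (low modes after Grimme, 1 atm) at B3LYP-D3(BJ)/def2-TZVP on geometries from B3LYP-D3(BJ)/def2-SVP in the gas phase, with each barrier counted from the complex of the two partners, wherever nothing else is named. Passing the saddle point costs a 19.0 kcal/mol barrier above the complex of the two partners, in free energy (low modes after Grimme, 1 atm) at B3LYP-D3(BJ)/def2-TZVP//B3LYP-D3(BJ)/def2-SVP in the gas phase. The step closes with a -43.2 kcal/mol reaction energy between the minima at the two ends of the path, in free energy (low modes after Grimme, 1 atm) at B3LYP-D3(BJ)/def2-TZVP//B3LYP-D3(BJ)/def2-SVP in the gas phase.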